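The bonds to be made and broken in `CC(=O)O[c:8]1nc[cH:3][n:6][n:7]1.c1cc(C[C:2]#[CH:5])co1>>CC(=O)O[c:8]1nc[cH:3][cH:5][c:2]1Cc1ccoc1.[N:6]#[N:7]` are these: C8-C2 and C3-C5 form, while C8-N7 and N6-C3 break. The step drawn here, read from left to right, is a Diels-Alder reaction of a triazine or pyridazine with an alkyne in which dinitrogen leaves in the same kinetic step. From the saddle point the path followed at this level leads down to the aromatic ring and dinitrogen and passes the bicyclic adduct's geometry without stopping at a minimum. In the drawn structures, partner A is `CC(=O)O[c:8]1nc[cH:3][n:6][n:7]1`, which bears C3, N6, N7 and C8, and partner B is `[CH:5]#[C:2]Cc1ccoc1`, which bears C2 and C5. The ring of partner A has six atoms, and C8 and C3 stand opposite each other in it, with N7 and N6 between them on one side. On the other side lie an unlabelled nitrogen and a carbon that bears hydrogen. C8 carries the acetyloxy group and C3 a hydrogen. In partner B, C2 carries a methylene group that leads on to a furan ring, and C5 carries a hydrogen. The new bonds therefore join C8 and C2, the two substituted carbons, and C3 and C5, the two carbons that bear hydrogen. The product ring again has six atoms, now with one nitrogen, and N7 and N6 leave as dinitrogen.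

Several questions are open. How long are the four bonds at the saddle point, and how far has each come? Which bonds start to change first? Which partner gives electrons, what does each partner pay to reach its shape, and how high is the barrier?

By bond order is meant the Wiberg bond order in the IAO basis, by charge the IAO charge, at B3LYP-D3(BJ)/def2-SVP. The saddle point shows lengths of 2.32 Å for C8-C2 and 2.04 Å for C3-C5 and 1.38 Å for C8-N7 and 1.39 Å for N6-C3 at the transition state. The two ring bonds start from C8-N7 measuring 1.33 Å at the reactant end of the path and N6-C3 measuring 1.33 Å. Among the new bonds, the bond order of C8-C2 at the transition state, 0.27, is smaller than that of C3-C5, 0.42; within the ring, the bond order of C8-N7 at the transition state, 1.20, and that of N6-C3, 1.22, are about the same. Two further bonds, N7-N6 and C2-C5, stay in place through the step. The transition state has an N7-N6 bond order of 1.63 at the transition state and a C2-C5 bond order of 2.43. Taking all four reacting bonds at once, the four forming and breaking bonds have made 21% of their change in bond order on average, and the saddle point is early.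

Now the sequence: along the path C3-C5 changes before C8-N7, and along the path C8-C2 changes before N6-C3. Within the ring, along the path N6-C3 and C8-N7 change together. As for the overall course, the path runs in two stages through a single transition state, with no minimum between them.

Which partner gives electrons? Partner B has given up 0.07 e of charge at the transition state, and partner A has taken up 0.07 e of charge at the transition state.

The height of the step comes next. For the energies here, unless something else is named, barriers are counted from the complex of the two partners and given in electronic energy, in the gas phase, at ωB97M-V/def2-TZVP//B3LYP-D3(BJ)/def2-SVP. The calculation arrives at a barrier that comes to 34.7 kcal/mol above the complex of the two partners, in electronic energy at ωB97M-V/def2-TZVP//B3LYP-D3(BJ)/def2-SVP in the gas phase. Bending each partner into shape has its own price: the electronic distortion energy of partner B at B3LYP-D3(BJ)/def2-SVP in the gas phase, 14.3 kcal/mol, is smaller than that of partner A, 25.3 kcal/mol. Counted from the separated molecules, the 25.3 kcal/mol of electronic energy to distort partner A, the 14.3 kcal/mol of electronic energy to distort partner B and the electronic interaction energy of -19.3 kcal/mol between them add up to the barrier of 20.3 kcal/mol in electronic energy above the separated molecules at B3LYP-D3(BJ)/def2-SVP in the gas phase. Where does the step end? It ends with a reaction energy of -97.5 kcal/mol between the minima at the two ends of the path, in electronic energy at ωB97M-V/def2-TZVP//B3LYP-D3(BJ)/def2-SVP in the gas phase.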